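Here is the drawing, with structures in hand and no numbers: `CCOc1c(-c2n[c:6]([O-:1])n3c(C)nc(c3n2)CCC)cccc1.[CH3:2][Cl:4]>>O(CC)c1ccccc1-c1n[c:6](n2c(C)nc(c2n1)CCC)[O:1][CH3:2].[Cl-:4]`. The drawing shows a displacement of halide from an alkyl halide by an aryloxide. What came to mind on sight? The forecaster thought that O1 would attack C2 in one step, from the side opposite Cl4.

Now read the drawing yourself. The substrate carries its negative charge on O1, and O1 sits on C6, a ring carbon between two ring nitrogens. The fused ring system also bears a propyl group, a methyl group and an ethoxyphenyl group. None of these carries a label, and none of their bonds changes as drawn. The O1-C2 bond forms and the C2-Cl4 bond breaks.

How willing is this oxygen to bond? The forecaster reasoned that its negative charge would be spread through C6 into the ring nitrogens and the fused ring system. That spreading should lower the oxygen's basicity and its drive to bond to carbon. Therefore the forecaster expected a barrier above that of hydroxide or methoxide and close to that of a phenoxide or carboxylate attacking chloromethane.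

And what about the geometry? The forecaster pictured a roughly central transition state. It reasoned that a weak nucleophile would need fairly advanced bond formation. It expected C2-Cl4 to be stretched, with the stretch kept in check by a reaction that should release only a moderate amount of energy.

Keep those ideas in mind and open the calculation. Coordinates and energies come from OrbMol v2, a neural network potential. One convention comes before any energy: energies are gas-phase electronic energy, counted from the complex of both partners, if nothing else is said. So how high is the step? The calculation arrives at a barrier of 22.1 kcal/mol. The blind guess of 20.0 kcal/mol for the barrier lies 2.1 kcal/mol under the calculated value. The path was followed from one initial conformer.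

Next come the bonds themselves. Bond orders (Wiberg) and charges are from GFN2-xTB. Look at the two bonds in play, and you find a bond order of 0.44 for O1-C2 at the transition state and a bond order of 0.41 for C2-Cl4. The link from the oxygen into the ring shows a bond order of 1.37 for C6-O1. What about the two partners? The substrate has given up charge at the saddle point, and the chloromethane has taken up charge at the transition state.

Now for the lengths you have been waiting for. On the bond that forms, the calculation returns O1-C2 of length 1.47 Å at the end of the path, beside O1-C2 at 1.91 Å in the transition structure. The forecast of 1.93 Å for O1-C2 is 0.02 Å longer than the calculated value. And what of the bond to chlorine? The optimised structures have C2-Cl4 of length 1.81 Å at the path's start, beside C2-Cl4 of length 2.36 Å at the saddle. The forecast of 2.17 Å for C2-Cl4 is 0.19 Å shorter than the calculated value. The potential was fitted to ωB97M-V/def2-TZVPD.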